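The ring of atoms in which the bonds change is the five-membered ring of the reactant in `C=[C:9]1C[N:8]=[CH:6][O:2]1>>C=[C:9]1C[N:8]1[CH:6]=[O:2]`. Sorted by what happens to the bonds, this step stands with steps that start from one molecule, from two public data sets, recomputed at one level, in which likewise a carbon-nitrogen bond forms, a carbon-oxygen bond breaks, a carbon-oxygen single bond becomes a double bond and a carbon-nitrogen double bond becomes a single bond. Membership goes by the changing bonds and by which of them share an atom, not by what else the molecule bears; the largest member has 9 non-hydrogen atoms. The reactant is a neutral oxazoline whose ring runs from O2 to C6, N8, an unlabelled methylene carbon and C9, and back to O2. C6 is the ring carbon between the two heteroatoms: it carries one hydrogen, a single bond to O2 and a double bond to N8. C9 stands between O2 and the ring methylene carbon and carries an exocyclic double bond to a terminal methylene group. N8 has no substituent outside the ring. N8 and C9 are each bonded to the ring methylene carbon, so they stand one atom apart across it. In this step C9-O2 breaks and C9-N8 forms. C6-O2 rises to a double bond and C6-N8 drops to a single bond. At the saddle point the reacting atoms C9, N8, C6 and O2 form a ring of four atoms. Reactant and product are isomers. New in the product is a three-membered ring, an aziridine of N8, C9 and the methylene carbon; N8 bears a formyl group made of C6, its hydrogen and O2, and O2 is a terminal carbonyl oxygen. The two barriers are taken from the minimum at the reactant end of the path; one level serves throughout, B3LYP-D3(BJ)/def2-SVP, for geometries and harmonic frequencies too; free energies are for an ideal gas at 1 atm, 298.15 K; in this class one molecule passes through the saddle point. A Gibbs free energy of activation adds to the electronic barrier the changes in zero-point energy, thermal enthalpy and, times minus the temperature, entropy. In free energy the barrier of this step reads 65.8 kcal/mol, in electronic energy 70.0 kcal/mol: they differ by the correction, -4.2 kcal/mol. By itself the entropy term is -1.0 kcal/mol: on one molecule's way to the saddle point, translation and nearly all rotation stay as they were. In the 46 steps counted for this class the median correction is -1.9 kcal/mol, four in five from -3.6 kcal/mol to -0.4 kcal/mol; this step's correction lies under that range. With 1.9 kcal/mol taken off, the electronic barrier met the barrier in free energy within 1.7 kcal/mol in at least four of five counted steps; the same serves for a further step of the class. Here: 70.0 kcal/mol less 1.9 kcal/mol leaves 68.1 kcal/mol, against 65.8 kcal/mol computed: 2.3 kcal/mol apart, outside the margin.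

How often such an estimate holds was counted on some computed cases of the class; for further cases it may hold less often.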